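`N[C:4](=[O:9])/[C:7](O)=[CH:5]/N`

Four bonds are at stake, C5-O9, C7-C5, C4-C7 and C4-O9, in the step `N[C:4](=[O:9])/[C:7](O)=[CH:5]/N>>N[C:4]1=[C:7](O)[CH:5](N)[O:9]1`. A carbon-oxygen bond forms, a carbon-carbon single bond becomes a double bond, a carbon-carbon double bond becomes a single bond and a carbon-oxygen double bond becomes a single bond: this step and the other members of its class, steps that start from one molecule, taken from a public data set and computed anew, share this pattern of bonds. Of a structure only the changing bonds, and which of them have an atom in common, decide on membership; 9 non-hydrogen atoms is the largest member's size. C5-O9 forms, and it is the one new link between atoms. C7-C5 drops to a single bond, C4-C7 rises to a double bond, and C4-O9 drops to a single bond. The reactant is one open-chain molecule with three carbons in its chain. C4 is the carbon of a primary amide group: it bears an amino group and the carbonyl oxygen O9, and a single bond joins it to C7. C7 bears a hydroxyl group and stands in a double bond to C5, which bears one hydrogen and a second amino group. The atoms O9, C4, C7 and C5 lie in one unbranched run, with O9 and C5 at its ends. At the saddle point the reacting atoms form a ring of four atoms. New in the product is a four-membered ring with O9 between C4 and C5 and a ring double bond between C4 and C7. C4 bears the amino group, C7 the hydroxyl group, and C5 its hydrogen and amino group beside O9. Gas phase, electronic energies, barriers from the minimum at the reactant end of the path; the geometries come from B3LYP-D3(BJ)/def2-SVP. This step's barrier is 50.8 kcal/mol at B3LYP/def2-SVP and 51.3 kcal/mol at B3LYP-D3(BJ)/def2-SVP: it moves by +0.5 kcal/mol. Among the 123 steps of its class computed alike the median move is +0.3 kcal/mol; between -0.2 kcal/mol and +0.7 kcal/mol lie eight of ten: this step lies inside that span. In the median the class hardly moves, by +0.3 kcal/mol: what matters is the allowance; for a next step of this class computed alike, add the class's median to its barrier at B3LYP/def2-SVP and allow 0.5 kcal/mol either way for the barrier at B3LYP-D3(BJ)/def2-SVP: in the class itself that held for eight of ten or more of the steps. If nothing is added, this step's barrier at B3LYP/def2-SVP is 0.5 kcal/mol off the one at B3LYP-D3(BJ)/def2-SVP; adding the median gives 51.1 kcal/mol and leaves 0.2 kcal/mol: within the allowance. This step is one of the 123 steps counted.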